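The question: which bonds change as the four-membered ring of this ketone opens, where does the transition state lie, and how high is the barrier?

The reaction as drawn, with labels on the reacting atoms, is `C[C:5]1(C)[C:9](=O)[CH:6]=[C:7]1c1ccoc1>>C[C:5](C)=[C:7](c1ccoc1)[CH:6]=[C:9]=O`. As drawn, from left to right, this step is an electrocyclic ring opening of a cyclobutenone to a vinylketene.

Start at the reactant end of the path. The four-membered ring holds C5, C9, C6 and C7. C5 carries two methyl groups, C9 is the carbonyl carbon, C6 carries one hydrogen, and C7 carries the furan ring. C6 and C7 share the double bond of the ring, and C9 and C5 are joined by a single bond. In the product the four-membered ring is gone and the chain runs from C5 through C7 and C6 to C9. C5 keeps its two methyl groups and its bond to C7, and is no longer bonded to C9. C9 keeps its oxygen and is left with two neighbours, C6 and that oxygen. The furan ring stays on C7, drawn alike on both sides.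

Reading the two drawings against each other gives the bond changes. C9-C5 breaks. C7-C5 rises to a double bond. C9-C6 rises to a double bond. C6-C7 drops to a single bond.

For all that comes next, here the level is B3LYP-D3(BJ)/def2-SVP in the gas phase, energies are told in electronic energy and a barrier is measured from the minimum at the reactant end of the path, save where something else is named. Further, by bond order is meant the Wiberg bond order in the IAO basis, by charge the IAO charge. The path runs in one stage.

Where does the transition state lie? The transition state comes at 52% of the stretch of the path in which the bonds change. How far has the bond change come there? Judged by how far the bond change has come at the transition state, 59% (under 40% early, over 60% late), the transition state is central; the per cent of the stretch says where it lies on the way, which is another measure.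

How high is the barrier? The climb comes out as a barrier of 27.7 kcal/mol in electronic energy above the minimum at the reactant end of the path at B3LYP-D3(BJ)/def2-SVP in the gas phase. Beside it stands a barrier of 30.8 kcal/mol in electronic energy above the minimum at the reactant end of the path at ωB97M-V/def2-TZVP//B3LYP-D3(BJ)/def2-SVP in the gas phase.

At what share of the stretch is C9-C5 midway through its change? C9-C5 reaches half of its change at 46% of the stretch of the path in which the bonds change.

The bond to look at on the path is the one that breaks, C9-C5, between the carbonyl carbon C9 and the dimethyl carbon C5. 52% of the way along the stretch of the path in which the bonds change, the electronic energy at B3LYP-D3(BJ)/def2-SVP in the gas phase lies 27.7 kcal/mol above the minimum at the reactant end of the path; C9-C5 measures 2.12 Å (bond order 0.39).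

C9-C5 is again the bond to look at, with C5 and C9 now on the product side of the saddle point. 97% of the way along the stretch of the path in which the bonds change, the electronic energy at B3LYP-D3(BJ)/def2-SVP in the gas phase lies 18.4 kcal/mol above the minimum at the reactant end of the path; C9-C5 measures 2.55 Å (bond order 0.10).

From the point at 97% of that stretch the energy has 15.8 kcal/mol yet to fall to the minimum at the product end of the path. The step as a whole comes with a 2.6 kcal/mol reaction energy in electronic energy between the minima at the two ends of the path at B3LYP-D3(BJ)/def2-SVP in the gas phase.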